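`C/[CH:6]=[CH:1]/[CH2:8][CH2:9]/[CH:7]=[CH:2]/c1ccoc1`

Six carbon atoms, C6, C1, C8, C9, C7 and C2, make up the ring in which every bond of this step changes, and the calculation finds that ring at the saddle point in a boat shape. The reactant `C/[CH:6]=[CH:1]/[CH2:8][CH2:9]/[CH:7]=[CH:2]/c1ccoc1` is an open chain. C6 carries a methyl group, C2 carries the furyl ring, and the two methylene carbons C8 and C9 link the two alkene units. On the way to `C[C@@H:6]([CH:1]=[CH2:8])[C@H:2](c1ccoc1)[CH:7]=[CH2:9]` the bond C6-C2 forms and the bond C8-C9 breaks. C1-C8 rises to a double bond, and so does C9-C7. C6-C1 drops to a single bond, and so does C7-C2. The product thus holds two vinyl groups on two adjacent stereocentres, C6 and C2.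

How high does this one saddle point lie, and how does the answer depend on the way in which it is quoted? A convention has to come before any value: barriers are counted from the reactant at its lowest located minimum; unless something else is named they are given in electronic energy, in the gas phase, at ωB97M-V/def2-TZVP//B3LYP-D3(BJ)/def2-SVP. Under that convention the step shows a barrier of 48.2 kcal/mol in electronic energy above the reactant at its lowest located minimum at ωB97M-V/def2-TZVP//B3LYP-D3(BJ)/def2-SVP in the gas phase.

What do other levels give for the same structures? With nothing reoptimised, on the geometries optimised at B3LYP-D3(BJ)/def2-SVP, the saddle point's and those of the minima on both sides, the barrier in electronic energy above the reactant at its lowest located minimum in the gas phase comes to 40.2 kcal/mol at B3LYP-D3(BJ)/def2-SVP, 46.5 kcal/mol at M06-2X/def2-TZVP, 44.5 kcal/mol at PBE0-D3(BJ)/def2-SVP, 47.9 kcal/mol at ωB97X-D/6-311+G(d,p) and 48.2 kcal/mol at ωB97M-V/def2-TZVP. Each of these values can also be quoted as a displacement from the level that supplied the geometries. For the hybrid with the same basis set, set against B3LYP-D3(BJ)/def2-SVP, PBE0-D3(BJ)/def2-SVP//B3LYP-D3(BJ)/def2-SVP raises the barrier, counted from the reactant at its lowest located minimum, by 4.3 kcal/mol, both in electronic energy in the gas phase. Next, set against B3LYP-D3(BJ)/def2-SVP, M06-2X/def2-TZVP//B3LYP-D3(BJ)/def2-SVP raises the barrier, counted from the reactant at its lowest located minimum, by 6.3 kcal/mol, both in electronic energy in the gas phase. For the range-separated functional, set against B3LYP-D3(BJ)/def2-SVP, ωB97X-D/6-311+G(d,p)//B3LYP-D3(BJ)/def2-SVP raises the barrier, counted from the reactant at its lowest located minimum, by 7.7 kcal/mol, both in electronic energy in the gas phase.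

What does a surrounding medium do to the same quantity? Two continuum descriptions of two solvents are available. For toluene, going from the gas phase to a conductor-like polarizable continuum model of toluene at B3LYP-D3(BJ)/def2-SVP, in electronic energy, moves the barrier, counted from the reactant at its lowest located minimum, by 0.0 kcal/mol, which counts as about the same, whereas going from the gas phase to the SMD (solvation model based on density) continuum model of toluene at B3LYP-D3(BJ)/def2-SVP, in electronic energy, raises the barrier, counted from the reactant at its lowest located minimum, by 1.3 kcal/mol. For acetonitrile, going from the gas phase to a conductor-like polarizable continuum model of acetonitrile at B3LYP-D3(BJ)/def2-SVP, in electronic energy, moves the barrier, counted from the reactant at its lowest located minimum, by 0.0 kcal/mol, which counts as about the same, and going from the gas phase to the SMD (solvation model based on density) continuum model of acetonitrile at B3LYP-D3(BJ)/def2-SVP, in electronic energy, moves the barrier, counted from the reactant at its lowest located minimum, by 0.9 kcal/mol, which counts as about the same.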